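Reading `C[CH:6]1N[C:7](=O)[CH:4](N)[C:8]1=O` as drawn. It is a five-membered ring holding one nitrogen. C6 carries a methyl group and is bonded to the ring nitrogen and to C8. C8 is a ketone carbon. C4 carries an amino group and sits between the two carbonyl carbons, C7 and C8. C7 is the amide carbonyl carbon, bonded to the ring nitrogen.

The products are `N[CH:4]=[C:8]=O` and `C[CH:6]1N[C:7]1=O`. Comparing the pictures: C4-C7 breaks, C6-C8 breaks, and C6-C7 forms. The new bond puts C6, the nitrogen and C7 into a three-membered ring. C4 and C8 stay bonded to each other, and C4-C8 rises to a double bond in the other product. At the saddle point the reacting atoms C4, C7, C6 and C8 make a ring of four.

What would one guess from the structures alone? The forecaster reasoned that a small-ring lactam plus a ketene should lie well above the reactant in energy. It reasoned that the barrier should lie higher again, because C7 would have to be brought close to C6 with the nitrogen between them. The forecaster expected some help from the amino group on C4 and from the ring nitrogen next to C7. For the geometry, the forecaster pictured a displacement at C6, with C7 coming in while C8 would leave. It expected C6-C8 to be clearly stretched and C6-C7 to be only partly closed. The forecaster argued that closing a three-membered ring should come later than the departure of the leaving fragment. It thought that part of the C6-C7 shortening would be mere angle compression at nitrogen. The forecaster concluded that C6-C8 would be further along than C6-C7.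

The saddle point and the energies are the RGD1 data set's: electronic energies at B3LYP-D3/TZVP in the gas phase, each side as the set optimised it, each molecule on its own. The set assigned the saddle point to this reaction with a trained classifier and reports no path followed from it at a DFT level. Bond orders (Wiberg, IAO basis) and IAO charges are ours, at B3LYP-D3(BJ)/def2-SVP on the set's geometries.

How long are the three bonds at the saddle point? The optimised structure has C6-C7 at 1.60 Å and C4-C7 at 1.63 Å and C6-C8 at 2.63 Å at the transition state. For the forming bond, the forecast of 1.95 Å for C6-C7 is 0.35 Å longer than the calculated value. The forecast of 2.20 Å for C6-C8 is 0.43 Å shorter than the calculated value.

How far has each bond come? In bond-order terms, C6-C7 stands at 81% of its change in bond order, and C6-C8 stands at 90% of its change in bond order. On the comparison of these two bonds: the blind forecast that C6-C8 would be further along than C6-C7 at the transition state has the numbers leaning in its favour: the bond orders put C6-C8 ahead, though the lead is not wide enough on every measure for a firm call. The third bond is another matter: C4-C7 stands at 23% of its change in bond order at the transition state. C6-C7 is further along than C4-C7 at the transition state, and at the transition state, C6-C8 is further along than C4-C7. Over all three, the three forming and breaking bonds have made 65% of their change in bond order on average at the transition state, and this is a late transition state.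

Now the energies. The calculation gives a barrier above the reactant that comes to 98.9 kcal/mol. As to that height, the blind forecast of 95.0 kcal/mol for the barrier lies 3.9 kcal/mol under the calculated value. Comparing the two sides yields a reaction energy that comes to 74.2 kcal/mol. For the way back there is a reverse barrier of 24.7 kcal/mol above the separate products.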